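`O=c1o[cH:7][cH:6][cH:4][c:3]1Cl.CS[C:1]#[C:8]C`

The bonds to be made are C3-C1 and C7-C8, and none is broken outright, in this reaction: `O=c1o[cH:7][cH:6][cH:4][c:3]1Cl.CS[C:1]#[C:8]C>>CS[C:1]1=[C:8](C)[C@H:7]2OC(=O)[C@:3]1(Cl)[CH:4]=[CH:6]2`. As drawn, from left to right, this step is a Diels-Alder reaction of a 2-pyrone with an alkyne.

The pyrone is `O=c1o[cH:7][cH:6][cH:4][c:3]1Cl`, a six-membered ring of five carbons and one oxygen. Going round it from the carbonyl carbon, one meets the ring oxygen, C7, C6, C4 and C3, and then the carbonyl carbon again. C7, C6 and C4 each carry one hydrogen. C3 carries the chlorine and is bonded to the carbonyl carbon, while C7 is bonded to the ring oxygen. The alkyne is `C[C:8]#[C:1]SC`, and neither of its ends carries hydrogen: C1 bears a methylthio group through sulfur, and C8 bears a methyl group.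

The pairing as drawn is fixed by the labels. C1, the sulfur end of the alkyne, joins C3, the chlorine-bearing carbon. C8, the methyl end, joins C7, the carbon with the hydrogen and the ring oxygen.

Drawn with alternating bonds, the pyrone has its carbon-carbon double bonds at C3-C4 and C6-C7. Each of these drops to a single bond, and C4-C6 rises to a double bond. C1-C8 is a triple bond in the alkyne and a double bond in the product.

What is new in the product is a six-membered carbon ring, made of C3, C1, C8, C7, C6 and C4, with the carbonyl carbon and ring oxygen linking C3 and C7 as a lactone bridge. C3 now bears four carbon or chlorine neighbours and C7 keeps its hydrogen and oxygen.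

Electronic energies in the gas phase, barriers from the separated molecules; both levels on geometries from B3LYP-D3(BJ)/def2-SVP. At B3LYP/def2-SVP this step's barrier is 26.7 kcal/mol, at B3LYP-D3(BJ)/def2-SVP 14.8 kcal/mol: a move by -11.9 kcal/mol. Of its class 163 steps are computed alike: for them that move has a median of -9.9 kcal/mol, and eight of ten lie between -11.0 kcal/mol and -8.7 kcal/mol: this step lies under the lower end of that span. The barrier at B3LYP/def2-SVP with the class's median added came within 1.2 kcal/mol of the barrier at B3LYP-D3(BJ)/def2-SVP in eight of ten or more of these steps: allow for as much on a next step of the class. On this step itself 26.7 kcal/mol with the median added gives 16.8 kcal/mol, 2.0 kcal/mol from the 14.8 kcal/mol at B3LYP-D3(BJ)/def2-SVP: outside that allowance; with nothing added the two barriers lie 11.9 kcal/mol apart; this step is one of the 163 steps counted.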